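The forecaster could see the two drawn structures, the bonds that change, and the method and medium; it could see no energy, no length and no bond order from the calculation. The reaction is `C[CH:5]=[O:7].C=C(C)[N:2]=[CH2:3]>>C=C(C)[NH:2][CH2:3]/[O+:7]=[C-:5]/C`. For the naming, partner A is `C[CH:5]=[O:7]`, which bears H5, C5 and O7, and partner B is `[CH2:3]=[N:2]C(=C)C`, which bears N2 and C3. Read off the drawing, the aldehyde carbon C5 carries a methyl group, the hydrogen H5 and the doubly bonded oxygen O7. In the other molecule the nitrogen N2 is doubly bonded to the methylene carbon C3 and singly bonded to an isopropenyl group. In the product `C=C(C)[NH:2][CH2:3]/[O+:7]=[C-:5]/C` the former H5 sits on N2, and O7 is joined to C3. Two new bonds are thus drawn, N2-H5 forms and C3-O7 forms, while C5-H5 breaks. The product is drawn with a formal positive charge on O7 and a formal negative charge on C5, which has kept only its methyl group and the oxygen. The atoms N2, C3, O7, C5 and H5 close a ring of five atoms at the transition state.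

From these structures the forecaster reasoned that the step should be costly. It reasoned that the hydrogen on a carbonyl carbon is strongly bound and would have to leave toward a nitrogen of weak basicity. The forecaster argued that conjugation with the alkenyl substituent should weaken that basicity further. The forecaster judged the methylene carbon to be a weak electrophile, and it thought that the oxygen would pay for taking on positive charge. In the forecaster's view the methyl group and the isopropenyl group would offer some stabilisation without making up for the loss of a normal aldehyde. A high barrier above the complex of the two partners was therefore expected. For so demanding a step the forecaster expected a transition state that resembles the product. The hydrogen should then already stand close to nitrogen, and the bond from carbon to that hydrogen should be stretched but still recognisable.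

The geometry of the saddle point comes before any energy. The optimised structure has a single imaginary frequency of 278i cm-1. At the start of the path the aldehyde shows a C5-H5 distance of 1.12 Å at the reactant end of the path. The same bond in the saddle-point geometry appears as a C5-H5 distance of 1.79 Å at the transition state. On this bond, the forecast of 1.42 Å for C5-H5 was 0.37 Å too short. The hydrogen's new contact is found as an N2-H5 distance of 1.09 Å, to be set beside an N2-H5 distance of 1.02 Å at the product end of the path. The blind forecast of 1.22 Å for N2-H5 at the transition state was 0.13 Å too long, which counts as a hit. The remaining new bond, from oxygen to the methylene carbon, is located with a C3-O7 distance of 1.86 Å, and it ends as a C3-O7 distance of 1.48 Å at the product end of the path.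

How far has each bond come in electronic terms? By convention, bond orders are Wiberg bond orders in the IAO basis and charges are IAO charges, at B3LYP-D3(BJ)/def2-SVP. For the hydrogen's arrival, N2-H5 stands at 77% of its change in bond order at the transition state, and for its departure, C5-H5 stands at 77% of its change in bond order. For the bond to oxygen, C3-O7 stands at 60% of its change in bond order. Over all of them, the three forming and breaking bonds have made 71% of their change in bond order on average. As to the place of the saddle point on the path, the blind forecast that the transition state would be late holds: the transition state is late.

What each molecule pays to reach this geometry is the next question, and it needs a convention for energies: energies are given in electronic energy at ωB97M-V/def2-TZVP//B3LYP-D3(BJ)/def2-SVP in the gas phase, unless something else is named, and a barrier is counted from the complex of the two partners. The analysis of the two fragments finds that the electronic distortion energy of partner A at B3LYP-D3(BJ)/def2-SVP in the gas phase, 76.7 kcal/mol, is larger than that of partner B, 10.4 kcal/mol. Against this cost stands an electronic interaction energy of -51.6 kcal/mol between the two distorted partners at the transition state at B3LYP-D3(BJ)/def2-SVP in the gas phase. The product minimum is reached with a 30.1 kcal/mol reaction energy in electronic energy between the minima at the two ends of the path at ωB97M-V/def2-TZVP//B3LYP-D3(BJ)/def2-SVP in the gas phase. Counted from the free molecules, the calculation gives a barrier in electronic energy above the separated molecules at B3LYP-D3(BJ)/def2-SVP in the gas phase that comes to 35.4 kcal/mol. The height of the step itself is a barrier in electronic energy above the complex of the two partners at ωB97M-V/def2-TZVP//B3LYP-D3(BJ)/def2-SVP in the gas phase that comes to 43.4 kcal/mol. Regarding that height, the blind forecast of 58.0 kcal/mol for the barrier in electronic energy above the complex of the two partners at ωB97M-V/def2-TZVP//B3LYP-D3(BJ)/def2-SVP in the gas phase was 14.6 kcal/mol too high.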